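`Clc1ccc(/[CH:6]=[S+:8]/[O-:1])cc1.c1cc([C:9]#[CH:4])co1>>Clc1ccc([C@@H:6]2[S:8][O:1][CH:4]=[C:9]2c2ccoc2)cc1`

`CC(C)/[CH:6]=[S+:8]/[O-:1].c1cc([C:9]#[CH:4])co1>>CC(C)[C@@H:6]1[S:8][O:1][CH:4]=[C:9]1c1ccoc1`

One class holds both reactions shown: taken from left to right as drawn, either one is a 1,3-dipolar cycloaddition of a sulfine (a thiocarbonyl oxide) to an alkyne.

One group is all that changes between the two drawings: C6 carries a 4-chlorophenyl ring in the 4-chlorophenyl member and an isopropyl group in the isopropyl member. On the left-hand side of each reaction stand two molecules. One is the sulfine, a chain of three atoms, C6, S8 and O1, with C6-S8 drawn as a double bond, a formal plus charge on S8 and a formal minus charge on O1. The other is the alkyne, the same molecule in both members: a terminal triple bond C9-C4, with a furan ring attached at C9 and a hydrogen on C4. On the right-hand side stands one molecule, built on a five-membered ring of C6, S8, O1, C4 and C9. Two bonds are new: C6-C9 and O1-C4. C6-S8 drops to a single bond, C9-C4 drops to a double bond, and the formal charges on S8 and O1 are gone. Every pair of labelled atoms bonded on the left is still bonded on the right. The changed group sits directly on C6 on both sides, and C6 is an atom whose bonds change: on the left it is bonded to the carbon end of the sulfine, on the right to a ring carbon next to S8 and C9. In the 4-chlorophenyl member, the chlorine stands para to C6 on the aromatic ring.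

Lower means more negative or less positive, and a lower member is named only where the two differ by more than 1.0 kcal/mol; structures are not part of the comparison: reactants and products are the gas-phase ones in both media; either member's reaction energy is a difference between the separate, relaxed molecules of the two sides: right-hand side less left-hand side; only the medium changes; the reaction energies stay electronic and at B3LYP-D3(BJ)/def2-SVP.

The 4-chlorophenyl member has a reaction energy of -62.4 kcal/mol in the gas phase, the isopropyl member one of -66.0 kcal/mol; the two differ by 3.6 kcal/mol, with the isopropyl member the lower.

The 4-chlorophenyl member's reaction energy in a conductor-like polarizable continuum model of acetonitrile amounts to -58.4 kcal/mol, the isopropyl member's to -61.6 kcal/mol: a difference of 3.2 kcal/mol, and the isopropyl member lies lower.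

The isopropyl member's reaction energy less the 4-chlorophenyl member's equals the energy of an exchange on paper, in which the isopropyl member's reaction runs forwards and the 4-chlorophenyl member's backwards.

Putting the conductor-like model of acetonitrile in place of the gas phase shifts the 4-chlorophenyl member's reaction energy by +4.0 kcal/mol and the isopropyl member's by +4.4 kcal/mol; the difference was -3.6 kcal/mol and becomes -3.2 kcal/mol: a change of 0.4 kcal/mol.

For this class the count runs over 566 pairs, which draw on 461 reactions: 0.5 kcal/mol is the median size of a difference's change, 4.7 kcal/mol that of a reaction energy's shift; in eight pairs out of ten the change is 1.0 kcal/mol or less; of 435 pairs with a lower member in the gas phase, that member is still the lower in the conductor-like model of acetonitrile in 411, the other one in 1, and the call is too close in 23; this pair was itself counted.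

On a further pair from this class, take the difference as it stands in the gas phase and use that value in the conductor-like model of acetonitrile: eight pairs out of ten stay within 1.0 kcal/mol; of the 435 ranked pairs the ranking survives in 411; one reaction energy alone shifts by 4.7 kcal/mol in the median, at least double the 0.5 kcal/mol of a difference; agreement between the two settings is counted; the accuracy of the continuum model is a separate matter.

The rule, applied to this pair, misses by 0.4 kcal/mol, within the 1.0 kcal/mol allowed; the isopropyl member stays the lower member, in the gas phase and in the conductor-like model of acetonitrile.

How often such an estimate holds was counted on some computed cases of the class; for further cases it may hold less often.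

Oxidised sulfur needs a larger basis than def2-SVP. The gas-phase reaction energies are better taken from ωB97M-V/def2-TZVP, which on the same geometries gives -52.4 kcal/mol for the 4-chlorophenyl member and -52.7 kcal/mol for the isopropyl member. By those values the two reaction energies are too close to rank. In acetonitrile, by the same solvent shifts as above, they become -48.4 kcal/mol for the 4-chlorophenyl member and -48.3 kcal/mol for the isopropyl member, so there the two reaction energies are too close to rank.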